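`C/[N+:7]([O-:1])=[CH:8]/C1CC1.CC(=O)[C:5]#[CH:3]`

The bonds change in a ring of five atoms, O1, N7, C8, C5 and C3, in the reaction `C/[N+:7]([O-:1])=[CH:8]/C1CC1.CC(=O)[C:5]#[CH:3]>>CC(=O)[C:5]1=[CH:3][O:1][N:7](C)[C@@H:8]1C1CC1`. One molecule, a nitrone, supplies three of these atoms: N7 carries a formal positive charge and a methyl group, O1 is attached to N7 and carries a formal negative charge, and N7 is double-bonded to C8. C8 bears one hydrogen and a cyclopropyl group. The other molecule, a terminal alkyne that is also a methyl ketone, supplies the two ends of its triple bond: C3 bears a hydrogen, and C5 bears the acetyl group. Two bonds form in the same step: C8-C5 joins the carbon end of the dipole to the substituted alkyne carbon, and O1-C3 joins the oxygen end to the terminal alkyne carbon. In that step C8-N7 drops to a single bond, and the triple bond C5-C3 becomes a double bond. The product holds one new five-membered ring, in which N7 is a neutral nitrogen and C8, now with four single bonds, is a stereocentre. 43 reactions that we have computed ourselves make up a card (the numbers of one class's reactions, counted together) of this reaction's class: each is, as drawn, a 1,3-dipolar cycloaddition of a nitrone to an alkyne; without exception they pair a nitrone with a terminal alkyne; where a reaction has more than one path, the card counts the one that bonds the substituted carbon of the alkyne to the carbon end of the dipole. What changes across the card's reactions: the group on the nitrone's carbon and the group on the triple bond; apart from that they are drawn alike. At ωB97M-V/def2-TZVP//B3LYP-D3(BJ)/def2-SVP in the gas phase, all energies are electronic; a barrier counts from the separated molecules. The card's barriers: median 9.8 kcal/mol; eight in ten from 7.8 kcal/mol to 16.5 kcal/mol. The card's test on itself: each member is left out in turn and given the median of the others; the mean absolute error is 2.6 kcal/mol, and 53% of the estimates lie within two kcal/mol. Without this reaction in the count the card's median, its estimate, is 9.9 kcal/mol. Computed for this reaction itself, the barrier is 6.5 kcal/mol. The range of eight in ten of the card's barriers has this one under its lower end. The estimate came out 3.4 kcal/mol too high, a miss larger than the card's mean error of 2.6 kcal/mol. At the saddle point, for C8-C5 the card's middle eight tenths run from 2.22 Å to 2.32 Å, the card's estimate is 2.25 Å, the calculated length 2.31 Å; for O1-C3 the card's middle eight tenths run from 1.95 Å to 2.09 Å, the card's estimate is 2.02 Å, the calculated length 1.95 Å.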